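`C[N+:2](=[CH2:6])[N-:7]C(=O)C(F)(F)F.c1ccc([C:5]#[CH:3])nc1`

Two bonds have to form, C6-C3 and N7-C5, in this reaction: `C[N+:2](=[CH2:6])[N-:7]C(=O)C(F)(F)F.c1ccc([C:5]#[CH:3])nc1>>C[N:2]1[CH2:6][CH:3]=[C:5](c2ccccn2)[N:7]1C(=O)C(F)(F)F`. C6-N2 drops to a single bond. C3-C5 goes from triple to double as drawn. No bond breaks outright.

I read the left partner. N2 carries the formal plus charge, a methyl group and the methylene carbon C6. N7 carries the formal minus charge and an acyl group that ends in a trifluoromethyl group. Now the right partner. C3 is the alkyne end with its hydrogen, and C5 carries the pyridine ring. As drawn, C6 joins the carbon with the hydrogen, and N7 joins the carbon with the pyridine ring. The product ring runs through N2, C6, C3, C5 and N7, which makes five atoms, and both formal charges are gone.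

As drawn, from left to right, this step is a 1,3-dipolar cycloaddition of an azomethine imine to an alkyne.

So much for the structures. I want an energy for this saddle point now. Here the level is B3LYP-D3(BJ)/def2-SVP in the gas phase, energies are told in electronic energy and a barrier is measured from the separated molecules, save where something else is named. That is also the level at which the saddle point and the minima on both sides were optimised, and every other level here is a single point on those geometries. Two questions stay open. What does going to each other level do to the barrier? How high is the barrier itself at each one?

I take the shifts now, going through the levels by name. I begin inside the same name: with B3LYP-D3(BJ)/def2-SVP as the reference, B3LYP-D3(BJ)/6-31G(d)//B3LYP-D3(BJ)/def2-SVP gives a barrier, counted from the separated molecules, that is 1.1 kcal/mol lower, in electronic energy in the gas phase. I change the name now, and with B3LYP-D3(BJ)/def2-SVP as the reference, M06-2X/6-311+G(d,p)//B3LYP-D3(BJ)/def2-SVP gives a barrier, counted from the separated molecules, that is 6.4 kcal/mol higher, in electronic energy in the gas phase. I keep that name for one further basis set, and with B3LYP-D3(BJ)/def2-SVP as the reference, M06-2X/6-31G(d)//B3LYP-D3(BJ)/def2-SVP gives a barrier, counted from the separated molecules, that is 4.5 kcal/mol higher, in electronic energy in the gas phase. A third name comes next: with B3LYP-D3(BJ)/def2-SVP as the reference, ωB97X-D/6-311+G(d,p)//B3LYP-D3(BJ)/def2-SVP gives a barrier, counted from the separated molecules, that is 6.7 kcal/mol higher, in electronic energy in the gas phase. One basis set remains under that name, and with B3LYP-D3(BJ)/def2-SVP as the reference, ωB97X-D/def2-TZVP//B3LYP-D3(BJ)/def2-SVP gives a barrier, counted from the separated molecules, that is 8.7 kcal/mol higher, in electronic energy in the gas phase.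

That settles the shifts, and I turn to the barriers themselves in the same order. The starting entry is a barrier of 3.0 kcal/mol at B3LYP-D3(BJ)/def2-SVP in the gas phase, in electronic energy, above the separated molecules. Under the same name I set down a barrier of 1.9 kcal/mol at B3LYP-D3(BJ)/6-31G(d)//B3LYP-D3(BJ)/def2-SVP in the gas phase, in electronic energy, above the separated molecules, and beside it a barrier of 11.1 kcal/mol at B3LYP-D3(BJ)/6-31G(d)//B3LYP-D3(BJ)/def2-SVP in the gas phase, in electronic energy, above the complex of the two partners. One caution: in a basis of this size each partner borrows the other's basis functions once the two are close, which lowers the complex and the transition state by a few kcal/mol against the separated molecules (basis-set superposition). The second name brings a barrier of 9.4 kcal/mol at M06-2X/6-311+G(d,p)//B3LYP-D3(BJ)/def2-SVP in the gas phase, in electronic energy, above the separated molecules. Its other basis set brings a barrier of 7.5 kcal/mol at M06-2X/6-31G(d)//B3LYP-D3(BJ)/def2-SVP in the gas phase, in electronic energy, above the separated molecules. The third name brings a barrier of 9.7 kcal/mol at ωB97X-D/6-311+G(d,p)//B3LYP-D3(BJ)/def2-SVP in the gas phase, in electronic energy, above the separated molecules. Its remaining basis set brings a barrier of 11.7 kcal/mol at ωB97X-D/def2-TZVP//B3LYP-D3(BJ)/def2-SVP in the gas phase, in electronic energy, above the separated molecules.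

One quantity is still open: what is the energy of the whole step at each level? I start with a -63.0 kcal/mol reaction energy at B3LYP-D3(BJ)/def2-SVP in the gas phase, in electronic energy, between the separate, relaxed molecules of the two sides. Next I write a -63.3 kcal/mol reaction energy at B3LYP-D3(BJ)/6-31G(d)//B3LYP-D3(BJ)/def2-SVP in the gas phase, in electronic energy, between the separate, relaxed molecules of the two sides. The second name brings a -59.9 kcal/mol reaction energy at M06-2X/6-311+G(d,p)//B3LYP-D3(BJ)/def2-SVP in the gas phase, in electronic energy, between the separate, relaxed molecules of the two sides. Its other basis set brings a -66.3 kcal/mol reaction energy at M06-2X/6-31G(d)//B3LYP-D3(BJ)/def2-SVP in the gas phase, in electronic energy, between the separate, relaxed molecules of the two sides. The third name brings a -61.4 kcal/mol reaction energy at ωB97X-D/6-311+G(d,p)//B3LYP-D3(BJ)/def2-SVP in the gas phase, in electronic energy, between the separate, relaxed molecules of the two sides. I close the list with a -60.0 kcal/mol reaction energy at ωB97X-D/def2-TZVP//B3LYP-D3(BJ)/def2-SVP in the gas phase, in electronic energy, between the separate, relaxed molecules of the two sides.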